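`O=[S@@:7]1[CH2:9][C:8](c2ccco2)=[CH:1][CH2:6][O:2]1`

The bonds that have to be broken and made all lie among C9, S7, C6, O2, C8 and C1 in this reaction: `O=[S@@:7]1[CH2:9][C:8](c2ccco2)=[CH:1][CH2:6][O:2]1>>O=[S:7]=[O:2].c1coc([C:8](=[CH2:9])[CH:1]=[CH2:6])c1`. As drawn, from left to right, this step is a retro-hetero-Diels-Alder loss of sulfur dioxide from a sultine to a diene.

C9-S7 breaks and C6-O2 breaks, and these two bonds are what tie the sulfur unit into the ring. No bond forms between atoms that were apart: what gets made here are double bonds, out of links already in place. C9-C8 rises to a double bond, C1-C6 rises to a double bond and O2-S7 rises to a double bond, while C8-C1 drops to a single bond.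

The starting material is a ring of six atoms as drawn, running S7, C9, C8, C1, C6, O2 and back to S7. S7 is drawn as a stereocentre and carries one oxygen outside the ring, joined by a double bond; that oxygen has no label. O2 is the ring oxygen, bonded to S7 and to the methylene carbon C6. C9 is also a methylene carbon, bonded to S7. The ring's carbon-carbon double bond joins C8 and C1. C1 carries one hydrogen, and C8 carries a furan ring, joined through the carbon next to the furan oxygen. None of the furan's bonds changes.

Two molecules come out. In sulfur dioxide, S7 holds two oxygens, each by a double bond, and is no stereocentre. The diene has methylene ends at C9 and C6, with the furan ring on C8.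

Both barriers are electronic energies in the gas phase, counted from the reactant at its lowest located minimum, on geometries from B3LYP-D3(BJ)/def2-SVP. The path computed for this step runs through the exo saddle point, though the endo one is lower in energy. This step's barrier is 26.3 kcal/mol at M06-2X/def2-TZVP and 25.5 kcal/mol at ωB97M-V/def2-TZVP: it moves by -0.8 kcal/mol. Of its class 82 steps are computed alike: for them that move has a median of -0.1 kcal/mol, and eight of ten lie between -0.9 kcal/mol and +0.4 kcal/mol: this step lies inside that span. A small median move, -0.1 kcal/mol: what counts on a next step of this class computed alike is the allowance, 0.8 kcal/mol around the barrier at M06-2X/def2-TZVP with the median added: it held in eight of ten or more of these steps. For this step too the sum came within the allowance: 26.2 kcal/mol, 0.7 kcal/mol from its barrier at ωB97M-V/def2-TZVP; with nothing added the two barriers lie 0.8 kcal/mol apart; this step is itself among the 82 steps counted.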